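Start with what hangs on the reacting atoms in `FC(F)(F)[C:2]#[N+:5][S-:4].C[C:8]1=[CH:1]CCCC1=O>>C[C@@:8]12C(=O)CCC[C@@H:1]1[C:2](C(F)(F)F)=[N:5][S:4]2`. The step drawn here, read from left to right, is a 1,3-dipolar cycloaddition of a nitrile sulfide to an alkene.

On the left stands the nitrile sulfide `FC(F)(F)[C:2]#[N+:5][S-:4]`. Its reacting chain runs C2, N5, S4, and its one substituent is the trifluoromethyl group, which sits on C2. C2 and N5 are joined by a triple bond. S4 is the end of the chain and carries no group at all. As drawn, S4 holds the formal negative charge and N5 the formal positive charge.

The alkene partner is the ring ketone `C[C:8]1=[CH:1]CCCC1=O`, with its double bond C1-C8 inside a six-membered ring. C8 carries a methyl group and is bonded straight to the carbonyl carbon, so the carbonyl group sits next to this end of the alkene. C1 carries one hydrogen and is bonded to a ring methylene. Three methylene groups run round the ring from C1 to the carbonyl carbon. The two ends of the alkene therefore differ as drawn: C8 has no hydrogen, and C1 has one.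

Now the changes. Two bonds form in the same step. C2-C1 is a new bond, and it joins the carbon with the trifluoromethyl group to the alkene carbon with the hydrogen. S4-C8 is the other new bond, and it joins the sulfur to the carbon with the methyl group. C1-C8 drops to a single bond. C2-N5, drawn as a triple bond on the left, is drawn as a double bond on the right. Nitrogen and sulfur stay joined, and every atom of both reactants ends up in the product.

That product is `C[C@:8]12[S:4][N:5]=[C:2](C(F)(F)F)[C@H:1]1CCCC2=O`. It holds a five-membered ring with sulfur and nitrogen in it, fused to the six-membered ring of the ketone. In it, C8 bears the methyl group, the carbonyl carbon, C1 and S4, while C1 bears its hydrogen, a ring methylene, C8 and C2. C2 still carries the trifluoromethyl group. Both C8 and C1 are drawn as stereocentres, and the carbonyl group is unchanged as drawn.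

At B3LYP-D3(BJ)/def2-SVP in the gas phase: electronic energies, counted from the complex of the two partners; a bond's progress is the share made of its change in Wiberg bond order between the path's two ends. 6.5 kcal/mol is the barrier, -39.9 kcal/mol the reaction energy. At the saddle point C2-C1 measures 2.24 Å (bond order 0.26) and S4-C8 measures 3.00 Å (bond order 0.15). The 410 steps of its class, computed alike, have a median of 27% for how far the two forming bonds have come at the saddle point, and eight of ten lie between 22% and 32%; here it is 21% on the mean: this step lies at the lower edge of that span, within a point of its end. Halved at the median of their reaction energies, -33.6 kcal/mol, these steps show a median of 26% at the saddle points of the more downhill half and of 29% in the other half: in this class the bonds have come less far at the saddle points of the more downhill steps; this step is of the more downhill half. Beside two other classes computed alike, from the most downhill on, each with its median reaction energy and the median of how far the bonds have come at its saddle points: this step's class, 410 steps: -33.6 kcal/mol, 27%; a cycloreversion of a primary ozonide to a carbonyl oxide and a carbonyl compound, 32 steps: -10.1 kcal/mol, 54%; a loss of carbon dioxide from a 1,3,4-oxathiazol-2-one to a nitrile sulfide, 44 steps: +8.6 kcal/mol, 62%. On a next step of this step's class allow for 5 points to either side of the class's median: eight of ten or more of its steps lie within that; less far the more downhill that next step is. On the same geometries the more reliable ωB97M-V/def2-TZVP gives this step a reaction energy of -52.0 kcal/mol. At ωB97M-V/def2-TZVP the median reaction energy for this step's class would be about -44 kcal/mol in place of -33.6 kcal/mol. At ωB97M-V/def2-TZVP the median reaction energy for the loss of carbon dioxide from a 1,3,4-oxathiazol-2-one to a nitrile sulfide would be about +18 kcal/mol in place of +8.6 kcal/mol.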